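Two new bonds have to be made in `COC/[CH:3]=[CH:1]/[CH:4]=[CH2:9].CC(=O)OC[CH:7]=[O:2]>>COC[C@@H:3]1[CH:1]=[CH:4][CH2:9][O:2][C@@H:7]1COC(C)=O`: C3-C7 and C9-O2. Let us read the rest off the drawing. C7-O2 drops to a single bond, C3-C1 drops to a single bond, C4-C9 drops to a single bond, and C1-C4 rises to a double bond. C3 carries the methoxymethyl group and C7 the acetoxymethyl group. The product closes a six-membered ring of five carbons and O2.

As drawn, from left to right, this step is a hetero-Diels-Alder reaction of a diene with a heterodienophile.

We are following one saddle point, the endo one, where the reacting atoms form a ring of six atoms. That saddle point and the minima on both sides were optimised at B3LYP-D3(BJ)/def2-SVP in the gas phase, and every other level we discuss is a single point on those structures. How high is the saddle point at each level? How far apart do the numbers lie?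

The setting, unless another is named: electronic energy, B3LYP-D3(BJ)/def2-SVP, the gas phase, with a barrier measured from the separated molecules. We begin with the geometry's own level, which gives a barrier of 16.4 kcal/mol above the separated molecules, in electronic energy at B3LYP-D3(BJ)/def2-SVP in the gas phase. On the same structures, we write down a barrier of 15.6 kcal/mol above the separated molecules, in electronic energy at B3LYP-D3(BJ)/6-31G(d)//B3LYP-D3(BJ)/def2-SVP in the gas phase. Beside it goes a barrier of 21.7 kcal/mol above the separated molecules, in electronic energy at B3LYP-D3(BJ)/def2-TZVP//B3LYP-D3(BJ)/def2-SVP in the gas phase. The next line on our board is a barrier of 14.9 kcal/mol above the separated molecules, in electronic energy at PBE0-D3(BJ)/def2-SVP//B3LYP-D3(BJ)/def2-SVP in the gas phase. Two further single points remain, and the calculation brings a barrier of 18.3 kcal/mol above the separated molecules, in electronic energy at M06-2X/6-31G(d)//B3LYP-D3(BJ)/def2-SVP in the gas phase. Beneath it we write a barrier of 21.3 kcal/mol above the separated molecules, in electronic energy at M06-2X/6-311+G(d,p)//B3LYP-D3(BJ)/def2-SVP in the gas phase.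

What of the other side of the reaction? The geometry's own level gives a reaction energy of -27.9 kcal/mol between the separate, relaxed molecules of the two sides, in electronic energy at B3LYP-D3(BJ)/def2-SVP in the gas phase. Our first single point brings a reaction energy of -27.8 kcal/mol between the separate, relaxed molecules of the two sides, in electronic energy at B3LYP-D3(BJ)/6-31G(d)//B3LYP-D3(BJ)/def2-SVP in the gas phase. Next we write a reaction energy of -19.1 kcal/mol between the separate, relaxed molecules of the two sides, in electronic energy at B3LYP-D3(BJ)/def2-TZVP//B3LYP-D3(BJ)/def2-SVP in the gas phase. The line below holds a reaction energy of -35.6 kcal/mol between the separate, relaxed molecules of the two sides, in electronic energy at PBE0-D3(BJ)/def2-SVP//B3LYP-D3(BJ)/def2-SVP in the gas phase. Then comes a reaction energy of -33.9 kcal/mol between the separate, relaxed molecules of the two sides, in electronic energy at M06-2X/6-31G(d)//B3LYP-D3(BJ)/def2-SVP in the gas phase. The column closes with a reaction energy of -28.6 kcal/mol between the separate, relaxed molecules of the two sides, in electronic energy at M06-2X/6-311+G(d,p)//B3LYP-D3(BJ)/def2-SVP in the gas phase.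

Now we return to the barriers and set each single point beside the geometry's own level. Taking the levels in the same sequence, set against B3LYP-D3(BJ)/def2-SVP, B3LYP-D3(BJ)/6-31G(d)//B3LYP-D3(BJ)/def2-SVP moves the barrier, counted from the separated molecules, by 0.8 kcal/mol: the two values count as about the same; both barriers are in electronic energy in the gas phase. Next, set against B3LYP-D3(BJ)/def2-SVP, B3LYP-D3(BJ)/def2-TZVP//B3LYP-D3(BJ)/def2-SVP raises the barrier, counted from the separated molecules, by 5.3 kcal/mol; both barriers are in electronic energy in the gas phase. On the following line, set against B3LYP-D3(BJ)/def2-SVP, PBE0-D3(BJ)/def2-SVP//B3LYP-D3(BJ)/def2-SVP lowers the barrier, counted from the separated molecules, by 1.5 kcal/mol; both barriers are in electronic energy in the gas phase. Then, set against B3LYP-D3(BJ)/def2-SVP, M06-2X/6-31G(d)//B3LYP-D3(BJ)/def2-SVP raises the barrier, counted from the separated molecules, by 1.9 kcal/mol; both barriers are in electronic energy in the gas phase. Finally, set against B3LYP-D3(BJ)/def2-SVP, M06-2X/6-311+G(d,p)//B3LYP-D3(BJ)/def2-SVP raises the barrier, counted from the separated molecules, by 4.9 kcal/mol; both barriers are in electronic energy in the gas phase.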